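Notes to self on this step, starting from the drawn structures: `CC[C:3](=[O:6])/[C:9](C(=O)C(F)(F)F)=[C:4](/C)[O:7][C:2](C)=O>>CC/[C:3]([O:6][C:2](C)=O)=[C:9](\C(=O)C(F)(F)F)[C:4](C)=[O:7]`. On the left, C9 sits in the middle of everything. It bears a trifluoroacetyl group, it is singly bonded to the ketone carbon C3, and it is doubly bonded to C4. C3 carries an ethyl group and the carbonyl oxygen O6. C4 carries a methyl group and the oxygen O7, and O7 holds an acetyl group through its carbonyl carbon C2. C2 also bears a methyl group and a carbonyl oxygen of its own. Walking along the chain from O6 gives C3, C9, C4, O7 and then C2, so O6 and C2 are the two ends of one unbroken line of atoms.

Now the right side. C2 is bonded to O6 and no longer to O7, so the acetyl group has changed oxygens. O6-C2 forms and O7-C2 breaks: one bond made, one bond lost. The carbon-carbon double bond now lies between C3 and C9, and C4 has become the carbonyl carbon of a plain acetyl group, with O7 as its oxygen. The trifluoroacetyl group keeps its bonds on both sides of the arrow. Apart from the ethyl group on C3 and the methyl group on C4, left and right carry the same pattern: a ketone arm and an acetoxy arm on a central alkene carbon.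

How high is the barrier for carrying the acetyl group across?

No structure was relaxed in a solvent: each number there rests on single points at the gas-phase geometries and is set against the gas phase; energies are electronic, at B3LYP-D3(BJ)/def2-SVP, the barrier counted from the minimum at the reactant end of the path; 0.5 kcal/mol or less counts as about the same. For this acetyl transfer the calculation gives a barrier of 9.4 kcal/mol in the gas phase. The conductor-like model raises the barrier by 0.6 kcal/mol in acetonitrile and raises it by 0.3 kcal/mol in toluene: the second counts as about the same as in the gas phase. C2 keeps its methyl group and its carbonyl oxygen on both sides of the arrow. SMD raises the barrier by 0.4 kcal/mol in acetonitrile and raises it by 0.1 kcal/mol in toluene: both count as about the same as in the gas phase. The conductor-like model and SMD lie within 0.5 kcal/mol of each other in the barrier, for each solvent. Charges are IAO charges. The labelled atoms, as drawn, are the ketone oxygen O6 and its carbon C3, the central carbon C9, the alkene carbon C4 with its oxygen O7, and the acetyl carbon C2, and at them O6-C2 forms, O7-C2 breaks, C3-C9 rises to a double bond, C4-O7 rises to a double bond, O6-C3 drops to a single bond and C9-C4 drops to a single bond. The labelled atoms bear 0.12 e more charge, whatever its sign, at the transition state than at the reactant end of the path. Take 100 steps computed alike whose labelled atoms bear over 0.10 e more charge, signs aside, at the transition state: acetonitrile in the conductor-like model lowers the barrier in 62 of them, leaves it about the same in 21 and raises it in 17; this step is among the 17 with the higher barrier; in SMD acetonitrile leaves this step's barrier about the same.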